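The forecaster could see the structures of the reactant and the products and the bonds that change, and it could see no number of the calculation: no energy and no length. The reaction as drawn is `C[Se@@:7](=[O:6])[CH2:3][CH2:4]c1ccc(Br)cc1>>C[Se:7][OH:6].Brc1ccc([CH:4]=[CH2:3])cc1`. As drawn, from left to right, this step is a selenoxide syn elimination. In the reactant `C[Se@@:7](=[O:6])[CH2:3][CH2:4]c1ccc(Br)cc1`, Se7 carries a methyl group, the oxygen O6 and the carbon C3. C3 is a methylene group joined to C4, and C4 carries H4 and the para-bromophenyl ring. On the right stand `C[Se:7][OH:6]`, where O6 carries the former H4, and `[CH2:3]=[CH:4]c1ccc(Br)cc1`, where C3 and C4 share a double bond. H4-O6 forms, H4-C4 and C3-Se7 break, C4-C3 rises to a double bond, and Se7-O6 drops to a single bond.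

The forecaster pictured O6 reaching across to H4 and taking it in one concerted motion with the breaking of C3-Se7. The carbon-selenium bond was thought to be long and weak at the start, so stretching it should cost little. The forecaster reasoned that the developing double bond between C3 and C4 would enter conjugation with the aryl ring. The para bromine should help a little more by stabilizing partial negative character at C4 as the proton leaves. The small methyl on selenium should do nothing to raise the barrier. The forecaster concluded that these groups should make the step easy. At the saddle point the forecaster expected C3-Se7 to be stretched beyond its resting length and still short of breaking. The new H4-O6 bond should be partly formed at that point. The forecaster judged the step clearly downhill with both bond changes substantially advanced, and it concluded that the transition state would be central.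

The height of the climb is the first quantity to settle. Unless something else is named, an energy here is a free energy (low modes after Grimme, 1 atm) at ωB97M-V/def2-TZVP on geometries from B3LYP-D3(BJ)/def2-SVP in the gas phase, and a barrier is counted from the minimum at the reactant end of the path. Keeping the structures of the saddle point and of the minima on both sides as B3LYP-D3(BJ)/def2-SVP gave them, the barrier in free energy (low modes after Grimme, 1 atm) above the minimum at the reactant end of the path in the gas phase is 14.6 kcal/mol at B3LYP-D3(BJ)/def2-SVP, 19.9 kcal/mol at M06-2X/def2-TZVP, 15.2 kcal/mol at PBE0-D3(BJ)/def2-SVP, 17.2 kcal/mol at PBE0-D3(BJ)/def2-TZVP and 20.9 kcal/mol at ωB97M-V/def2-TZVP. The blind forecast of 21.0 kcal/mol for the barrier in free energy (low modes after Grimme, 1 atm) above the minimum at the reactant end of the path at ωB97M-V/def2-TZVP//B3LYP-D3(BJ)/def2-SVP in the gas phase was 0.1 kcal/mol too high, which counts as a hit. Over the whole step the calculation reports a reaction energy in free energy (low modes after Grimme, 1 atm) between the minima at the two ends of the path at ωB97M-V/def2-TZVP//B3LYP-D3(BJ)/def2-SVP in the gas phase that comes to -6.7 kcal/mol.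

A surrounding continuum is the next question, with two solvents and two models. Going from the gas phase to a conductor-like polarizable continuum model of acetonitrile at B3LYP-D3(BJ)/def2-SVP, in electronic energy, raises the barrier, counted from the reactant at its lowest located minimum, by 1.3 kcal/mol. Going from the gas phase to the SMD (solvation model based on density) continuum model of acetonitrile at B3LYP-D3(BJ)/def2-SVP, in electronic energy, moves the barrier, counted from the reactant at its lowest located minimum, by 0.6 kcal/mol, which counts as about the same. The second solvent comes next. Going from the gas phase to a conductor-like polarizable continuum model of toluene at B3LYP-D3(BJ)/def2-SVP, in electronic energy, moves the barrier, counted from the reactant at its lowest located minimum, by 0.6 kcal/mol, which counts as about the same. Going from the gas phase to the SMD (solvation model based on density) continuum model of toluene at B3LYP-D3(BJ)/def2-SVP, in electronic energy, moves the barrier, counted from the reactant at its lowest located minimum, by 0.4 kcal/mol, which counts as about the same.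

The geometry of the saddle point is the next thing to examine, beginning at selenium. The carbon-selenium bond shows C3-Se7 at 2.01 Å at the reactant end of the path beside C3-Se7 at 2.37 Å at the transition state. The forecast of 2.35 Å for C3-Se7 was 0.02 Å too short, which counts as a hit. The hydrogen in transit is the second subject, and its bond to carbon has H4-C4 at 1.10 Å at the reactant end of the path and H4-C4 at 1.34 Å at the transition state. The oxygen side of the transfer shows H4-O6 at 0.97 Å at the product end of the path beside H4-O6 at 1.29 Å at the transition state. The forecast of 1.35 Å for H4-O6 was 0.06 Å too long, which counts as a hit.

Lengths leave open how far each bond has travelled in electronic terms. The bond orders are of Wiberg's kind, in the IAO basis and the charges are IAO charges, at B3LYP-D3(BJ)/def2-SVP. The three drawn bonds appear as H4-O6 with a bond order of 0.41 at the transition state, H4-C4 with a bond order of 0.47 and C3-Se7 with a bond order of 0.53. The bond between the two chain carbons stands as C4-C3 with a bond order of 1.28. Of the two breaking bonds, the bond order of C3-Se7 at the transition state, 0.53, is larger than that of H4-C4, 0.47. Selenium and oxygen also carry charges worth reading side by side. The calculation assigns Se7 with a charge of 1.08 e at the reactant end of the path and Se7 with a charge of 0.77 e at the transition state. For the atom bound to it, the values are O6 with a charge of -0.89 e at the reactant end of the path and O6 with a charge of -0.71 e at the transition state.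

The last question is the look of the transition state. The path runs in one stage. For the transfer of the hydrogen, along the path H4-C4 and H4-O6 change together, and H4-C4 and H4-O6 are about equally far along at the transition state. H4-O6 has made 48% of its change in bond order at the transition state, and H4-C4 has made 51% of its change in bond order. C3-Se7 has made 37% of its change in bond order. The three forming and breaking bonds have made 45% of their change in bond order on average, and the evenness of these changes comes out as a synchronicity of 0.91 at the transition state. The blind forecast that the transition state would be central holds: this is a central transition state.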